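The bonds to be made and broken stand in the drawing: `C/[CH:3]=[CH:5]/[CH:7]=[CH:6]/C.C1CC[C:2](=[S:4])C1>>C[C@@H:3]1[CH:5]=[CH:7][C@H:6](C)[S:4][C:2]12CCCC2`. C3-C2 is a new bond, and C6-S4 is a new bond. No bond breaks outright. C2-S4 drops to a single bond, C3-C5 drops to a single bond, C7-C6 drops to a single bond, and C5-C7 rises to a double bond. The product holds a six-membered ring with one sulfur atom, and that ring shares one carbon with the five-membered ring of the thiocarbonyl compound. As drawn, from left to right, this step is a hetero-Diels-Alder reaction of a diene with a thiocarbonyl compound.

How high is the barrier of this step, and how many numbers can stand for it? Which kind of energy is quoted, and on which level? Where does the step end? Each of these answers needs a stated setting. The setting, unless another is named: electronic energy, ωB97M-V/def2-TZVP//B3LYP-D3(BJ)/def2-SVP, the gas phase, with a barrier measured from the separated molecules. In that setting the calculation gives a barrier that comes to 16.7 kcal/mol above the separated molecules, in electronic energy at ωB97M-V/def2-TZVP//B3LYP-D3(BJ)/def2-SVP in the gas phase.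

What becomes of that number when the vibrations enter? Zero-point energy comes in next. The step then shows a barrier that comes to 18.6 kcal/mol above the separated molecules, in electronic energy with zero-point energy at ωB97M-V/def2-TZVP//B3LYP-D3(BJ)/def2-SVP in the gas phase. Enthalpy is the following kind. Here the step has a barrier that comes to 17.9 kcal/mol above the separated molecules, in enthalpy at ωB97M-V/def2-TZVP//B3LYP-D3(BJ)/def2-SVP in the gas phase. Free energy comes after that. The same saddle point now stands at a barrier that comes to 31.5 kcal/mol above the separated molecules, in free energy (harmonic, 1 atm) at ωB97M-V/def2-TZVP//B3LYP-D3(BJ)/def2-SVP in the gas phase.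

What do the soft vibrations contribute? The treatment of low modes after Grimme gives each vibration an entropy between that of a harmonic oscillator and that of a free rotor, nearer the rotor the softer the vibration, while zero-point energy and enthalpy stay harmonic. With this treatment the step has a barrier that comes to 32.0 kcal/mol above the separated molecules, in free energy (low modes after Grimme, 1 atm) at ωB97M-V/def2-TZVP//B3LYP-D3(BJ)/def2-SVP in the gas phase.

What does the standard state do? The harmonic treatment gives a barrier that comes to 29.6 kcal/mol above the separated molecules, in free energy (harmonic, 1 M) at ωB97M-V/def2-TZVP//B3LYP-D3(BJ)/def2-SVP in the gas phase. The treatment after Grimme gives a barrier that comes to 30.1 kcal/mol above the separated molecules, in free energy (low modes after Grimme, 1 M) at ωB97M-V/def2-TZVP//B3LYP-D3(BJ)/def2-SVP in the gas phase.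

What do other levels make of the same geometries? One set of structures, the saddle point and the minima on both sides as optimised at B3LYP-D3(BJ)/def2-SVP, gives a barrier in electronic energy above the separated molecules in the gas phase of 10.7 kcal/mol at B3LYP-D3(BJ)/def2-SVP, 14.0 kcal/mol at B3LYP-D3(BJ)/def2-TZVP, 16.0 kcal/mol at ωB97X-D/def2-SVP, 18.9 kcal/mol at ωB97X-D/def2-TZVP and 16.7 kcal/mol at ωB97M-V/def2-TZVP. Each can be set against the level of the geometry itself. With the basis set changed, from B3LYP-D3(BJ)/def2-SVP to B3LYP-D3(BJ)/def2-TZVP//B3LYP-D3(BJ)/def2-SVP the barrier, counted from the separated molecules, rises by 3.3 kcal/mol; both barriers are in electronic energy in the gas phase. With the functional changed, from B3LYP-D3(BJ)/def2-SVP to ωB97X-D/def2-SVP//B3LYP-D3(BJ)/def2-SVP the barrier, counted from the separated molecules, rises by 5.3 kcal/mol; both barriers are in electronic energy in the gas phase. With both changed, from B3LYP-D3(BJ)/def2-SVP to ωB97X-D/def2-TZVP//B3LYP-D3(BJ)/def2-SVP the barrier, counted from the separated molecules, rises by 8.2 kcal/mol; both barriers are in electronic energy in the gas phase.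

Where does the step lead? The step shows a reaction energy that comes to -24.4 kcal/mol between the minima at the two ends of the path, in electronic energy at B3LYP-D3(BJ)/def2-SVP in the gas phase. It also shows a reaction energy that comes to -29.5 kcal/mol between the minima at the two ends of the path, in electronic energy at ωB97M-V/def2-TZVP//B3LYP-D3(BJ)/def2-SVP in the gas phase.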